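As drawn, the anion `O=[C:3]([O-:4])C(F)(F)F` carries its formal negative charge on O4, which is bonded to the carbonyl carbon C3, and C3 in turn bears a trifluoromethyl group. In the partner `Fc1ccc([CH2:9][Br:5])cc1`, the methylene carbon C9 sits between Br5 and a benzene ring that has a fluorine atom opposite to it. In the step, O4-C9 forms and C9-Br5 breaks, which leaves the ester `O=C(OCc1ccc(F)cc1)C(F)(F)F` and free bromide.

What would one expect for the energy released? The forecaster reasoned that the trifluoromethyl group should make O4 a poor nucleophile and the ester an activated one. It reasoned that a polar medium would steady both anions alike, and that the drive should come from trading the bond to bromine for a stronger bond to oxygen.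

How high should the saddle point lie? The forecaster argued that the ring next to C9 would steady the carbon while it changes partners, and that the ring fluorine should alter this hardly at all. Against this, the forecaster thought that a sluggish nucleophile would cost energy, and that the medium should steady the separate anion better than the spread-out charge at the saddle point.

A convention is needed at this point: unless something else is named, an energy here is an electronic energy at ωB97M-V/def2-TZVP on geometries from B3LYP-D3(BJ)/ma-def2-SVP (with p functions on hydrogen) in a conductor-like polarizable continuum model of acetonitrile, and a barrier is counted from the separated molecules; the geometries were optimised in that medium too. For the balance of the step, the blind forecast of -12.0 kcal/mol for the reaction energy in electronic energy between the separate, relaxed molecules of the two sides at ωB97M-V/def2-TZVP//B3LYP-D3(BJ)/ma-def2-SVP (with p functions on hydrogen) in a conductor-like polarizable continuum model of acetonitrile lies 1.7 kcal/mol under the calculated value and counts as a hit. The climb itself comes out as a barrier in electronic energy above the separated molecules at ωB97M-V/def2-TZVP//B3LYP-D3(BJ)/ma-def2-SVP (with p functions on hydrogen) in a conductor-like polarizable continuum model of acetonitrile that comes to 12.7 kcal/mol. The blind forecast of 18.0 kcal/mol for the barrier in electronic energy above the separated molecules at ωB97M-V/def2-TZVP//B3LYP-D3(BJ)/ma-def2-SVP (with p functions on hydrogen) in a conductor-like polarizable continuum model of acetonitrile lies 5.3 kcal/mol over the calculated value.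

What does the kind of energy do to this number? Zero-point energy is the vibrational energy that a molecule keeps even in its lowest state. With that term included, going from electronic energy to electronic energy with zero-point energy at B3LYP-D3(BJ)/ma-def2-SVP (with p functions on hydrogen) in a conductor-like polarizable continuum model of acetonitrile moves the barrier, counted from the separated molecules, by 0.0 kcal/mol, which counts as about the same. For the enthalpy, going from electronic energy to enthalpy at B3LYP-D3(BJ)/ma-def2-SVP (with p functions on hydrogen) in a conductor-like polarizable continuum model of acetonitrile moves the barrier, counted from the separated molecules, by 0.5 kcal/mol, which counts as about the same. The next kind is another matter: going from electronic energy to free energy (harmonic, 1 atm) at B3LYP-D3(BJ)/ma-def2-SVP (with p functions on hydrogen) in a conductor-like polarizable continuum model of acetonitrile raises the barrier, counted from the separated molecules, by 10.1 kcal/mol. With the other treatment of the low modes, going from electronic energy to free energy (low modes after Grimme, 1 atm) at B3LYP-D3(BJ)/ma-def2-SVP (with p functions on hydrogen) in a conductor-like polarizable continuum model of acetonitrile raises the barrier, counted from the separated molecules, by 12.4 kcal/mol. In the other standard state the same saddle point has a barrier in free energy (harmonic, 1 M) above the separated molecules at ωB97M-V/def2-TZVP//B3LYP-D3(BJ)/ma-def2-SVP (with p functions on hydrogen) in a conductor-like polarizable continuum model of acetonitrile that comes to 21.0 kcal/mol.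

What do other levels make of the same geometries? The comparison runs like this: on the geometries optimised at B3LYP-D3(BJ)/ma-def2-SVP (with p functions on hydrogen), the saddle point's and those of the minima on both sides, the barrier in electronic energy above the separated molecules in a conductor-like polarizable continuum model of acetonitrile comes to 8.6 kcal/mol at B3LYP-D3(BJ)/ma-def2-SVP (with p functions on hydrogen), 8.0 kcal/mol at B3LYP-D3(BJ)/def2-TZVP, 11.7 kcal/mol at PBE0-D3(BJ)/def2-TZVP and 12.7 kcal/mol at ωB97M-V/def2-TZVP.

What remains is the medium. For the medium of the geometries, going from the gas phase to a conductor-like polarizable continuum model of acetonitrile at B3LYP-D3(BJ)/ma-def2-SVP (with p functions on hydrogen), both on the geometries optimised in a conductor-like polarizable continuum model of acetonitrile, in electronic energy, raises the barrier, counted from the separated molecules, by 14.0 kcal/mol. The second continuum can be set beside it: going from the gas phase to a conductor-like polarizable continuum model of dichloromethane at B3LYP-D3(BJ)/ma-def2-SVP (with p functions on hydrogen), both on the geometries optimised in a conductor-like polarizable continuum model of acetonitrile, in electronic energy, raises the barrier, counted from the separated molecules, by 12.9 kcal/mol. For the third, going from the gas phase to a conductor-like polarizable continuum model of water at B3LYP-D3(BJ)/ma-def2-SVP (with p functions on hydrogen), both on the geometries optimised in a conductor-like polarizable continuum model of acetonitrile, in electronic energy, raises the barrier, counted from the separated molecules, by 14.2 kcal/mol.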